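The bonds to be made and broken are named by the drawing `CO[C:7]([O:5][CH2:4][C:8](Oc1ccccc1)=[CH2:3])=[S:6]>>CO[C:7](=[O:5])[S:6][CH2:3][C:8](Oc1ccccc1)=[CH2:4]`: S6-C3 forms and O5-C4 breaks. As drawn, from left to right, this step is a [3,3] rearrangement of an O-allylic thiono compound to the S-allylic thiolo compound, drawn as one step. Reactant and product are neutral isomers, built from the same atoms. On the reactant side, `[CH2:3]=[C:8]([CH2:4][O:5][C:7](=[S:6])OC)Oc1ccccc1`, C7 bears three heteroatoms: the oxygen of a methoxy group, O5 by a single bond and S6 by a double bond. C7 is the sole neighbour of S6 in this molecule. O5 is attached to C4, a methylene carbon, and C4 is attached to C8. C8 is an alkene carbon that bears a phenoxy group through its oxygen, and its double bond runs to C3, a terminal methylene carbon. The phenoxy oxygen carries a benzene ring of six carbon atoms. S6 and C3 are unbonded in this molecule, with C7, O5, C4 and C8 lying between them along the chain. On the product side, `[CH2:4]=[C:8]([CH2:3][S:6][C:7](=[O:5])OC)Oc1ccccc1`, S6 links C7 to C3, and O5 is bonded to C7 alone. At the carbon bearing the methoxy group, C7-O5 rises to a double bond and S6-C7 drops to a single bond, giving a carbonyl group. In the three-carbon unit, C4-C8 rises to a double bond and C8-C3 drops to a single bond, which leaves C4 as the terminal methylene carbon and C3 as the methylene carbon bonded to sulfur. A reaction energy is the difference between the reactant and the product, each at its lowest located minimum; electronic energies in the gas phase are used throughout; both levels are run on one set of geometries, from B3LYP-D3(BJ)/def2-SVP. This step's reaction energy is -15.0 kcal/mol at B3LYP-D3(BJ)/def2-SVP and -17.5 kcal/mol at ωB97M-V/def2-TZVP, a shift of -2.5 kcal/mol. In this class, with 344 steps counted, the shift has a median of -1.3 kcal/mol, eight of ten from -1.9 kcal/mol to -0.8 kcal/mol; this step is among those counted and lies under that span. With a further step of this class in hand, the reaction energy at ωB97M-V/def2-TZVP is estimated as the one at B3LYP-D3(BJ)/def2-SVP less 1.3 kcal/mol, allowing 0.6 kcal/mol (how far that span reaches from its median); such a margin covers the move from one level to the other and says nothing of the error left at the second. For this step the rule yields -15.0 kcal/mol less 1.3 kcal/mol, that is -16.3 kcal/mol; at ωB97M-V/def2-TZVP the calculation gives -17.5 kcal/mol; the difference, 1.2 kcal/mol, is outside the margin.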